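For the reaction `C=C[C:6]#[N+:1][O-:2].C/[CH:8]=[N:4]/c1ccc(F)cc1>>C=C[C:6]1=[N:1][O:2][C@H:8](C)[N:4]1c1ccc(F)cc1`, which bonds change between which atoms, and what barrier do two calculations on one set of geometries give for the step?

One reactant, `C=C[C:6]#[N+:1][O-:2]`, bears a vinyl group on C6. C6 is triply bonded to N1, which carries a formal positive charge, and N1 is singly bonded to O2, which carries a formal negative charge. The other reactant, `C/[CH:8]=[N:4]/c1ccc(F)cc1`, bears a methyl group and one hydrogen on C8. C8 is doubly bonded to N4, and N4 bears a para-fluorophenyl group.

The step drawn here, read from left to right, is a 1,3-dipolar cycloaddition of a nitrile oxide to an imine.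

C6 and O2 are the two ends of the chain of three atoms in the nitrile oxide, with N1 in the middle. C8 and N4 are the two ends of the double bond of the imine. The labels pair these ends crosswise: C6 meets N4, and O2 meets C8. Two bonds form, C6-N4 and O2-C8. C6-N1 drops to a double bond. N4-C8 drops to a single bond. The carbon-carbon double bond of the vinyl group is drawn unchanged on both sides, and the fluorine stays on its phenyl ring.

The product, `C=C[C:6]1=[N:1][O:2][C@H:8](C)[N:4]1c1ccc(F)cc1`, contains a new five-membered ring made of C6, N1, O2, C8 and N4. The formal charges on N1 and O2 are gone. C6 now bears N4 in addition to its vinyl group, N4 bears three single bonds, and C8 bears O2 and is a stereocentre, drawn with one configuration.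

Electronic energies in the gas phase, barriers from the separated molecules; both levels on geometries from B3LYP-D3(BJ)/def2-SVP.

3.8 kcal/mol at B3LYP-D3(BJ)/def2-SVP, 7.3 kcal/mol at B3LYP-D3(BJ)/def2-TZVP: this step's barrier moves by +3.5 kcal/mol between the two.

Of its class 50 steps are computed alike: for them that move has a median of +3.1 kcal/mol, and eight of ten lie between +2.0 kcal/mol and +4.2 kcal/mol: this step lies inside that span.

For a next step of this class computed alike: add the class's median to the barrier at B3LYP-D3(BJ)/def2-SVP and allow for 1.1 kcal/mol: in eight of ten or more of these steps the sum lay that near the barrier at B3LYP-D3(BJ)/def2-TZVP.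

This step's own sum, 6.9 kcal/mol, misses its barrier at B3LYP-D3(BJ)/def2-TZVP by 0.4 kcal/mol: within the allowance; taken as it is, the barrier at B3LYP-D3(BJ)/def2-SVP misses that at B3LYP-D3(BJ)/def2-TZVP by 3.5 kcal/mol; this step is itself among the 50 steps counted.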